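Seeing `C[N+:1](=[CH2:3])[CH2-:6].CC(C)C[C:9]#[CH:5]>>CC(C)C[C:9]1=[CH:5][CH2:3][N:1](C)[CH2:6]1`, a forecaster's first thought would be how bare the nitrogen molecule looks, with one methyl group on N1 and plain methylene carbons at both ends.

The step drawn here, read from left to right, is a 1,3-dipolar cycloaddition of an azomethine ylide to an alkyne.

Partner A is `[CH2:3]=[N+:1]([CH2-:6])C`, which bears N1, C3 and C6, and partner B is `[CH:5]#[C:9]CC(C)C`, which bears C5 and C9. As drawn, N1 bears a formal positive charge and C6 a formal negative one. C5 carries one hydrogen, and C9 carries the isobutyl group. Two bonds form, C3-C5 and C6-C9, and they close a five-membered ring that holds N1 with its methyl group. C3-N1 drops to a single bond in the product, and the ring keeps a double bond between C5 and C9.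

The forecaster reasoned that a dipole this simple should be extremely reactive. It expected partner A to be a high-lying partner with a narrow gap to partner B. The forecaster assumed that partner B would bring no group to bring that gap in further. It expected the isobutyl group on C9 to raise the barrier a little. The forecaster concluded that the barrier should still be low.

The two lengths would come from the same kind of reading. The forecaster reasoned that the two ends of partner A would be equivalent, so any difference between the new bonds would have to come from partner B. It expected the open terminal carbon C5 to carry the larger orbital coefficient, and it expected C3-C5 to be the shorter of the two forming bonds, with C6-C9 trailing. With a low barrier and a strongly exothermic ring closure, the transition state should be early, and both new bonds should still be long.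

Now the optimised saddle point, beginning at the open end of the alkyne. The structure shows C3-C5 measuring 2.52 Å at the transition state. The forecast of 2.25 Å for C3-C5 turned out 0.27 Å too short. At the substituted carbon, the same structure shows C6-C9 measuring 2.52 Å. The forecast of 2.40 Å for C6-C9 turned out 0.12 Å too short, which counts as a hit. For scale, the finished ring has C3-C5 measuring 1.50 Å at the product end of the path and C6-C9 measuring 1.51 Å.

How far have the bonds come at the saddle point? By bond order is meant the Wiberg bond order in the IAO basis, by charge the IAO charge, at B3LYP-D3(BJ)/def2-SVP. The two new bonds carry a C3-C5 bond order of 0.20 at the transition state and a C6-C9 bond order of 0.19. Among the bonds present from the start, the structure has a C3-N1 bond order of 1.35, an N1-C6 bond order of 1.35 and a C5-C9 bond order of 2.65. The two forming bonds have made 18% of their change in bond order on average. At the transition state, C3-C5 and C6-C9 are about equally far along. The blind forecast that the transition state would be early holds: the saddle point is early. Along the path the bonds change in one stage, and along the path C3-C5 and C6-C9 change together.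

Next comes the charge. Partner A has given up 0.12 e of charge at the transition state, and partner B has taken up 0.12 e of charge at the transition state. Partner A enters the path with -0.38 e on C3 at the reactant end of the path and -0.38 e on C6. At the saddle point the same two atoms hold -0.31 e on C3 at the transition state and -0.32 e on C6. Partner B enters with -0.25 e on C5 at the reactant end of the path and -0.03 e on C9. At the saddle point its two carbons hold -0.28 e on C5 at the transition state and -0.06 e on C9.

The orbitals of the separate partners come next, with the HOMO of partner A at -4.2 eV at B3LYP-D3(BJ)/def2-SVP and the HOMO of partner B at -7.3 eV at B3LYP-D3(BJ)/def2-SVP. The gap from the HOMO of partner B to the LUMO of partner A at B3LYP-D3(BJ)/def2-SVP, 7.2 eV, is larger than the gap from the HOMO of partner A to the LUMO of partner B at B3LYP-D3(BJ)/def2-SVP, 5.2 eV.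

That leaves the energies. What follows is electronic energy at ωB97M-V/def2-TZVP on geometries from B3LYP-D3(BJ)/def2-SVP in the gas phase, with each barrier counted from the separated molecules, wherever nothing else is named. Bending the molecules into place comes at a price, beginning with 4.0 kcal/mol of electronic energy to distort partner A into its transition-state shape at B3LYP-D3(BJ)/def2-SVP in the gas phase. The other molecule needs 5.6 kcal/mol of electronic energy to distort partner B into its transition-state shape at B3LYP-D3(BJ)/def2-SVP in the gas phase. Against this cost stands an electronic interaction energy of -11.2 kcal/mol between the two distorted partners at the transition state at B3LYP-D3(BJ)/def2-SVP in the gas phase.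

For the whole step, from the open molecules to the closed ring, the calculation gives a reaction energy of -86.4 kcal/mol at ωB97M-V/def2-TZVP//B3LYP-D3(BJ)/def2-SVP in the gas phase, in electronic energy, between the separate, relaxed molecules of the two sides. The climb to the saddle point comes out as a barrier of 4.3 kcal/mol at ωB97M-V/def2-TZVP//B3LYP-D3(BJ)/def2-SVP in the gas phase, in electronic energy, above the complex of the two partners. The second way of counting gives a barrier of 0.8 kcal/mol at ωB97M-V/def2-TZVP//B3LYP-D3(BJ)/def2-SVP in the gas phase, in electronic energy, above the separated molecules. The blind forecast of 10.0 kcal/mol for the barrier in electronic energy above the separated molecules at ωB97M-V/def2-TZVP//B3LYP-D3(BJ)/def2-SVP in the gas phase turned out 9.2 kcal/mol too high.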